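`O=[C:1]([CH:2]=[N+:3]=[N-:6])[CH2:5]C(F)(F)F`

The bonds C5-C2, C5-C1 and C2-N3 are the ones to be made and broken in `O=[C:1]([CH:2]=[N+:3]=[N-:6])[CH2:5]C(F)(F)F>>[N:6]#[N:3].O=[C:1]=[CH:2][CH2:5]C(F)(F)F`. The step drawn here, read from left to right, is a Wolff rearrangement. The reactant is a diazo ketone on an open chain. Its carbonyl carbon C1 bears the oxygen atom and two carbon neighbours, C2 and C5, and carries no hydrogen. C2 is the diazo carbon: it holds one hydrogen and is bonded to N3, which is bonded in turn to the terminal nitrogen N6. As drawn, N3 bears a formal positive charge and N6 a formal negative charge. C5 is a methylene carbon with two hydrogens, and it bears the trifluoromethyl group. The oxygen atom stays on C1, and the hydrogens and the fluorine atoms take part in no bond change. Two bonds break and one forms. C2-N3 breaks, and N3 and N6 leave as dinitrogen, a neutral molecule in which N3-N6 is drawn as a triple bond; the reactant has it drawn as a double bond. C5-C1 breaks and C5-C2 forms, so the methylene carbon, with its trifluoromethyl group, passes from the carbonyl carbon to the neighbouring carbon. C1-C2 rises to a double bond, and the second product is a neutral ketene: C1 now bears two double bonds, one to oxygen and one to C2, while C2 bears its hydrogen and C5. Gas phase, electronic energies, barriers from the reactant at its lowest located minimum; the geometries come from B3LYP-D3(BJ)/def2-SVP. 47.7 kcal/mol at B3LYP-D3(BJ)/def2-SVP, 36.8 kcal/mol at ωB97M-V/def2-TZVP: this step's barrier moves by -10.9 kcal/mol between the two. Among the 97 steps of its class computed alike the median move is -10.2 kcal/mol; between -11.1 kcal/mol and -8.2 kcal/mol lie eight of ten: this step lies inside that span. Add the class's median to a barrier at B3LYP-D3(BJ)/def2-SVP: in eight of ten or more of these steps the sum lay within 2.0 kcal/mol of the barrier at ωB97M-V/def2-TZVP; on a next step of the class allow for as much. Tried on this step: 37.5 kcal/mol expected, 36.8 kcal/mol found at ωB97M-V/def2-TZVP: off by 0.7 kcal/mol, inside the allowance.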